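`C[C:3]#[N+:2][CH2-:9].CC(C)[C:6]#[C:8]C>>CC(C)[C:6]1=[C:8](C)[CH2:9][N:2]=[C:3]1C`

`[CH:3]#[N+:2][CH2-:9].CC(C)[C:6]#[C:8]C>>CC(C)[C:6]1=[C:8](C)[CH2:9][N:2]=[CH:3]1`

As drawn, from left to right, either reaction is a 1,3-dipolar cycloaddition of a nitrile ylide to an alkyne.

The single change between the two structures is the group on C3: the methyl member carries a methyl group there, the hydrogen member a hydrogen atom. That group sits directly on a reacting atom: C3 is an atom that gains a bond. In each member one molecule is a nitrile ylide, a chain of C3, N2 and C9, in which a triple bond joins C3 to the positively charged N2 and a single bond joins N2 to the negatively charged methylene carbon C9. The other molecule is the same alkyne in both members, with an isopropyl group on C6 and a methyl group on C8. Two bonds form, C3-C6 and C9-C8, and no bond breaks as drawn. The C6-C8 triple bond becomes a double bond, the triple bond between nitrogen and the nitrile carbon also becomes a double bond, and the formal charges on N2 and C9 are gone. Each product is a five-membered ring with one nitrogen atom and two double bonds. Its ring runs through C3, N2, C9, C8 and C6. The product of the methyl member keeps a methyl group on C3, and that of the hydrogen member keeps a hydrogen atom there.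

No lower barrier is named where the two lie within 1.0 kcal/mol; a barrier means, for both members, the height above the separated molecules; the numbers compared are electronic energies in the gas phase; each structure is the one optimised at B3LYP-D3(BJ)/def2-SVP, whatever the level of its energy. At B3LYP-D3(BJ)/def2-SVP one finds a barrier of 8.6 kcal/mol for the methyl member and of 9.8 kcal/mol for the hydrogen member; the methyl member's is the lower by 1.2 kcal/mol. At B3LYP-D3(BJ)/def2-TZVP the calculation gives 10.4 kcal/mol for the methyl member and 11.4 kcal/mol for the hydrogen member: 1.0 kcal/mol apart, and so too close to call. Set against B3LYP-D3(BJ)/def2-SVP, B3LYP-D3(BJ)/def2-TZVP moves the methyl member's barrier by +1.8 kcal/mol and the hydrogen member's by +1.6 kcal/mol; the gap, the hydrogen member's barrier less the methyl member's, goes from +1.2 kcal/mol to +1.0 kcal/mol: a move of 0.2 kcal/mol. Across 136 counted pairs of 153 reactions in this class, 1.6 kcal/mol is the median size of a barrier's move and 0.3 kcal/mol that of a gap's; eight of ten gaps move by 0.6 kcal/mol or less; among the 99 pairs with a called gap at B3LYP-D3(BJ)/def2-SVP the order is the same at B3LYP-D3(BJ)/def2-TZVP for 87, the other way round for none and too close to call for 12; the count takes in this pair too. For a further pair of this class, the gap at B3LYP-D3(BJ)/def2-TZVP is estimated as the gap at B3LYP-D3(BJ)/def2-SVP, plus or minus 0.6 kcal/mol in eight cases of ten; a barrier by itself moves by 1.6 kcal/mol in the median, at least twice as far as a gap (0.3 kcal/mol); none of these numbers says how accurate either level is. This pair's own move of the gap, 0.2 kcal/mol, lies within the 0.6 kcal/mol that covers eight cases of ten; the order of the two is called at B3LYP-D3(BJ)/def2-SVP and too close to call at B3LYP-D3(BJ)/def2-TZVP.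

How often such an estimate holds was counted on some computed cases of the class; for further cases it may hold less often.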